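In `C[C@@H:3]1[C:9](=O)[CH:8]=[C:4]1c1ccco1>>C/[CH:3]=[C:4](\c1ccco1)[CH:8]=[C:9]=O`, C9-C3 has to break, and no pair of atoms that stands apart on the left is joined on the right.

The step drawn here, read from left to right, is an electrocyclic ring opening of a cyclobutenone to a vinylketene.

What is the molecule on the left? It is a four-membered ring of carbon atoms with a ketone group and one double bond in the ring.

What is the molecule on the right? It is an open chain that ends in a ketene group.

How do the remaining bonds between the four former ring atoms differ on the two sides? C4-C3 rises to a double bond. C8-C4 drops to a single bond. C9-C8 rises to a double bond, and this places C9 in the ketene group.

What sits at the reacting atoms? C3 bears a methyl group and one hydrogen, C4 bears a furan ring, C8 bears one hydrogen, and C9 bears the oxygen.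

What does the drawing say of the arrangement at C3? On the left, C3 is a stereocentre with one drawn configuration. On the right, C3 is a doubly bonded carbon, and the methyl group and the furan ring are drawn on the same side of C4-C3.

The class is one in which one molecule becomes another; each reaction energy is the difference between the minima at the two ends of the path: what the product side has, less what the reactant side has; the geometries, the harmonic frequencies and the energies all come from one level, B3LYP-D3(BJ)/def2-SVP in the gas phase; free energies are for ideal gases at 298.15 K, each species at 1 atm.

For this step the calculation gives a reaction energy of 2.3 kcal/mol in electronic energy and of -0.1 kcal/mol in free energy: its correction is -2.4 kcal/mol.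

The number of molecules stays the same, so translation and nearly all rotation carry over: the entropy term alone comes to -1.7 kcal/mol; the remaining -0.7 kcal/mol of the correction comes from zero-point energy and thermal enthalpy.

Leaving the class aside and counting all 550 computed steps in which one molecule becomes another, none larger than 23 non-hydrogen atoms, the correction has a median of +0.7 kcal/mol, and four in five lie between -1.8 kcal/mol and +3.6 kcal/mol; where no class is known, add 0.7 kcal/mol to the electronic reaction energy and keep a margin of 2.9 kcal/mol.

Among 127 counted steps of this class the median correction is -1.6 kcal/mol; -2.4 kcal/mol to -0.8 kcal/mol holds four in five; the step told here stands at the lower end of that range.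

The finer rule puts the reaction energy in free energy of a further step of the class at its electronic reaction energy less 1.6 kcal/mol, margin 0.8 kcal/mol, that range's farthest reach from its median; the margins told here describe the correction's spread, not the reaction energy's accuracy.

Worked on this step, the rule by the count of molecules gives 3.0 kcal/mol; computed: -0.1 kcal/mol; 3.1 kcal/mol apart, outside the count's margin of 2.9 kcal/mol.

The class's rule on this step: 2.3 kcal/mol less 1.6 kcal/mol gives 0.7 kcal/mol, 0.8 kcal/mol from the computed -0.1 kcal/mol, inside the class's margin of 0.8 kcal/mol; the nearer estimate is the class's.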